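Two small molecules meet here. The first is `C[N-:3][N+:4]#[C:9]C(F)(F)F`, a three-atom unit running from N3 through N4 to C9, with a formal negative charge on N3 and a formal positive charge on N4. N3 bears a methyl group, C9 bears a trifluoromethyl group, and N4 is triply bonded to C9. The second is `C/[CH:8]=[CH:7]\OC(F)(F)F`, an alkene drawn Z. C7 bears a trifluoromethoxy group through its oxygen, C8 bears a methyl group, and each of these two carbons keeps one hydrogen.

The two ends of the three-atom unit, N3 and C9, can meet the two alkene carbons in two ways, so two different rings can close. Each ring has five atoms: N3, N4, C9, C7 and C8. On the trifluoromethoxy-bearing carbon at carbon path, `C[N-:3][N+:4]#[C:9]C(F)(F)F.C/[CH:8]=[CH:7]\OC(F)(F)F>>C[N:3]1[N:4]=[C:9](C(F)(F)F)[C@@H:7](OC(F)(F)F)[C@H:8]1C`, C9-C7 forms and N3-C8 forms, giving `C[C@@H]1[C@H](OC(F)(F)F)C(C(F)(F)F)=NN1C`. On the trifluoromethoxy-bearing carbon at nitrogen path, `C[N-:3][N+:4]#[C:9]C(F)(F)F.C/[CH:8]=[CH:7]\OC(F)(F)F>>C[N:3]1[N:4]=[C:9](C(F)(F)F)[C@H:8](C)[C@@H:7]1OC(F)(F)F`, C9-C8 forms and N3-C7 forms, giving `C[C@H:8]1[C:9](C(F)(F)F)=[N:4][N:3](C)[C@H:7]1OC(F)(F)F`. The names say where the oxygen-bearing carbon ends up: beside the ring carbon C9 or beside the ring nitrogen N3. On both paths C7-C8 drops to a single bond and N4-C9 drops to a double bond.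

The forecaster reasoned that the trifluoromethyl group would make C9 the electrophilic end of the unit and that N3 would be the nucleophilic end. It reasoned that the oxygen lone pairs would push density onto C8 and that C7 would be left positively polarized. A bond from C9 to C8 and a bond from N3 to C7 should match both polarities at once. The forecaster expected that the path joining C7 to N3 would have the lower barrier. The forecaster thought that the fluorines would blunt the oxygen as a donor and that this would limit the margin between the two paths.

Here the level is ωB97M-V/def2-TZVP//B3LYP-D3(BJ)/def2-SVP in the gas phase, energies are told in electronic energy and a barrier is measured from the separated molecules, save where something else is named. On the direction of the fork, the blind forecast that the trifluoromethoxy-bearing carbon at nitrogen path would have the lower barrier holds: the barrier in electronic energy above the separated molecules at ωB97M-V/def2-TZVP//B3LYP-D3(BJ)/def2-SVP in the gas phase on the trifluoromethoxy-bearing carbon at carbon path, 9.7 kcal/mol, is higher than that on the trifluoromethoxy-bearing carbon at nitrogen path, 7.6 kcal/mol. The blind forecast of 3.0 kcal/mol for the gap by which the trifluoromethoxy-bearing carbon at nitrogen path would lie below the other, both barriers taken in electronic energy above the separated molecules at ωB97M-V/def2-TZVP//B3LYP-D3(BJ)/def2-SVP in the gas phase, came out 0.9 kcal/mol too large, which counts as a hit. The trifluoromethoxy-bearing carbon at nitrogen path is favoured over the trifluoromethoxy-bearing carbon at carbon path, of the paths computed, and in the calculation the barrier in electronic energy above the separated molecules at ωB97M-V/def2-TZVP//B3LYP-D3(BJ)/def2-SVP in the gas phase of the trifluoromethoxy-bearing carbon at nitrogen path lies 2.1 kcal/mol below that of the trifluoromethoxy-bearing carbon at carbon path.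

Each of these barriers belongs to a transition state in which the reacting atoms form a ring of five atoms. What do the two saddle points look like? The optimised structure of the first has 2.29 Å for C9-C7 and 2.43 Å for N3-C8 at the transition state of the trifluoromethoxy-bearing carbon at carbon path. Its counterpart shows 2.28 Å for C9-C8 and 2.49 Å for N3-C7 at the transition state of the trifluoromethoxy-bearing carbon at nitrogen path. How far have the new bonds come? For this question, by bond order is meant the Wiberg bond order in the IAO basis, at B3LYP-D3(BJ)/def2-SVP. C9-C7 has made 25% of its change in bond order at the transition state of the trifluoromethoxy-bearing carbon at carbon path, and N3-C8 has made 21% of its change in bond order. At the transition state of the trifluoromethoxy-bearing carbon at carbon path, C9-C7 and N3-C8 are about equally far along. On the other path, C9-C8 has made 26% of its change in bond order at the transition state of the trifluoromethoxy-bearing carbon at nitrogen path, and N3-C7 has made 18% of its change in bond order. The transition state is early in both paths.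

Beyond the saddle points stand the two rings, and the reaction energy in electronic energy between the separate, relaxed molecules of the two sides at ωB97M-V/def2-TZVP//B3LYP-D3(BJ)/def2-SVP in the gas phase on the trifluoromethoxy-bearing carbon at nitrogen path, -78.0 kcal/mol, is lower than that on the trifluoromethoxy-bearing carbon at carbon path, -72.8 kcal/mol. The method that supplied the geometries gives its own pair of barriers: the barrier in electronic energy above the separated molecules at B3LYP-D3(BJ)/def2-SVP in the gas phase on the trifluoromethoxy-bearing carbon at nitrogen path, 1.6 kcal/mol, is lower than that on the trifluoromethoxy-bearing carbon at carbon path, 4.5 kcal/mol.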